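Look at the reactant with me, `FC(F)(F)[CH2:8]/[CH:6]=[CH:5]\[CH:9]=[CH2:3]`, and read off what sits where. C8 carries the trifluoromethyl group and the hydrogen H8. Next to C8 comes C6, drawn with a double bond to C5; then C9, drawn with a double bond to the methylene end C3. Now look at the product, `FC(F)(F)/[CH:8]=[CH:6]/[CH:5]=[CH:9]\[CH3:3]`. What has happened to H8? It has left C8 and sits on C3, which has turned into a methyl group. In bonds, H8-C8 breaks and H8-C3 forms. The carbon chain answers in kind. C8-C6 rises to a double bond and C5-C9 rises to a double bond. C6-C5 drops to a single bond and C9-C3 drops to a single bond. You still have a conjugated diene, and the trifluoromethyl group now stands directly on one of its ends.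

How many atoms take part? Count them: H8, C8, C6, C5, C9 and C3, six in all.

What remains open? How high is the climb to the saddle point of this hydrogen shift? And how does that number move when you keep the geometries and change the level?

Before any energy, the convention: the level is B3LYP-D3(BJ)/def2-SVP in the gas phase and the energies are given in electronic energy, unless something else is named; a barrier is counted from the reactant at its lowest located minimum.

The saddle point and the two minima were optimised once, and every other level is a single point on those structures. For the climb the calculation gives this result: with the saddle point and the minima on both sides kept as optimised at B3LYP-D3(BJ)/def2-SVP, the barrier in electronic energy above the reactant at its lowest located minimum in the gas phase comes to 35.4 kcal/mol at B3LYP-D3(BJ)/def2-SVP, 36.5 kcal/mol at B3LYP/def2-SVP, 38.8 kcal/mol at M06-2X/6-311+G(d,p), 33.5 kcal/mol at PBE0-D3(BJ)/def2-SVP, 38.3 kcal/mol at ωB97X-D/6-311+G(d,p) and 37.0 kcal/mol at ωB97X-D/def2-SVP.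

Now the two sides of the step. On the geometry's own level the calculation gives a -1.2 kcal/mol reaction energy in electronic energy between the separate, relaxed molecules of the two sides at B3LYP-D3(BJ)/def2-SVP in the gas phase. Leaving the same basis set in place, you find a -1.6 kcal/mol reaction energy in electronic energy between the separate, relaxed molecules of the two sides at B3LYP/def2-SVP//B3LYP-D3(BJ)/def2-SVP in the gas phase. A third value is a -1.3 kcal/mol reaction energy in electronic energy between the separate, relaxed molecules of the two sides at PBE0-D3(BJ)/def2-SVP//B3LYP-D3(BJ)/def2-SVP in the gas phase. Next comes a -0.7 kcal/mol reaction energy in electronic energy between the separate, relaxed molecules of the two sides at ωB97X-D/def2-SVP//B3LYP-D3(BJ)/def2-SVP in the gas phase. Then you have a -0.5 kcal/mol reaction energy in electronic energy between the separate, relaxed molecules of the two sides at ωB97X-D/6-311+G(d,p)//B3LYP-D3(BJ)/def2-SVP in the gas phase. The list closes with a -0.1 kcal/mol reaction energy in electronic energy between the separate, relaxed molecules of the two sides at M06-2X/6-311+G(d,p)//B3LYP-D3(BJ)/def2-SVP in the gas phase.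

Which way does each level move the barrier? Take them in that same order. Set against B3LYP-D3(BJ)/def2-SVP, B3LYP/def2-SVP//B3LYP-D3(BJ)/def2-SVP raises the barrier, counted from the reactant at its lowest located minimum, by 1.2 kcal/mol, both in electronic energy in the gas phase. Set against B3LYP-D3(BJ)/def2-SVP, PBE0-D3(BJ)/def2-SVP//B3LYP-D3(BJ)/def2-SVP lowers the barrier, counted from the reactant at its lowest located minimum, by 1.8 kcal/mol, both in electronic energy in the gas phase. Set against B3LYP-D3(BJ)/def2-SVP, ωB97X-D/def2-SVP//B3LYP-D3(BJ)/def2-SVP raises the barrier, counted from the reactant at its lowest located minimum, by 1.6 kcal/mol, both in electronic energy in the gas phase. Set against B3LYP-D3(BJ)/def2-SVP, ωB97X-D/6-311+G(d,p)//B3LYP-D3(BJ)/def2-SVP raises the barrier, counted from the reactant at its lowest located minimum, by 3.0 kcal/mol, both in electronic energy in the gas phase. Set against B3LYP-D3(BJ)/def2-SVP, M06-2X/6-311+G(d,p)//B3LYP-D3(BJ)/def2-SVP raises the barrier, counted from the reactant at its lowest located minimum, by 3.4 kcal/mol, both in electronic energy in the gas phase.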